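`CCC[C@H:6]([OH:9])[CH3:1]`

Let us put one position on the board: the group on C6, the carbon that carries the hydroxyl oxygen O9 and the methyl carbon C1. We try six groups there: propyl, oxetan-2-yl, 2-methylcyclopropyl (cis), carbamoylmethyl, methoxymethyl and oxiran-2-yl. The propyl member is enough to draw the reaction: `CCC[C@H:6]([OH:9])[CH3:1]>>CCC[CH:6]=[O:9].[CH4:1]`. We start from the secondary alcohol `CCC[C@@H](C)O` and end at the aldehyde `CCCC=O` and methane `C`.

What do all six share? The new bond is C1-H9. O9-H9 breaks, the bond between C6 and C1 breaks as well, and C6-O9 rises to a double bond. The four atoms C1, H9, O9 and C6 form a ring of four atoms at the transition state.

What differs stands outside that ring, bonded to C6 through one carbon of the group. Three groups are open chains that reach C6 through a methylene carbon: propyl, carbamoylmethyl and methoxymethyl. The propyl group carries only carbon and hydrogen, the carbamoylmethyl group ends in an amide, and the methoxymethyl group has an ether oxygen on that methylene. The other three groups are rings. The oxetan-2-yl group is a ring of four atoms with one oxygen, the oxiran-2-yl group is a ring of three atoms with one oxygen, and the 2-methylcyclopropyl (cis) group is a ring of three carbons with a methyl group on it. In the methoxymethyl group and in both oxygen rings, an oxygen stands two bonds from C6.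

How high is the barrier for each, and which other quantity moves with it from member to member?

For the numbers that come now, energies are given in electronic energy at ωB97M-V/def2-TZVP//B3LYP-D3(BJ)/def2-SVP in the gas phase, unless something else is named, and a barrier is counted from the minimum at the reactant end of the path. In the calculation, the highest barriers in electronic energy above the minimum at the reactant end of the path at ωB97M-V/def2-TZVP//B3LYP-D3(BJ)/def2-SVP in the gas phase in the series are about the same: 90.9 kcal/mol for the oxetan-2-yl member and 90.6 kcal/mol for the oxiran-2-yl member. The propyl group comes out with a barrier of 88.4 kcal/mol in electronic energy above the minimum at the reactant end of the path at ωB97M-V/def2-TZVP//B3LYP-D3(BJ)/def2-SVP in the gas phase for the propyl member. The methoxymethyl group gives a barrier of 89.2 kcal/mol in electronic energy above the minimum at the reactant end of the path at ωB97M-V/def2-TZVP//B3LYP-D3(BJ)/def2-SVP in the gas phase for the methoxymethyl member. For the remaining pair, the barrier in electronic energy above the minimum at the reactant end of the path at ωB97M-V/def2-TZVP//B3LYP-D3(BJ)/def2-SVP in the gas phase for the 2-methylcyclopropyl (cis) member, 87.8 kcal/mol, and that for the carbamoylmethyl member, 87.5 kcal/mol, are about the same. Across all six we have a range of 3.4 kcal/mol between the lowest and the highest value of the barrier in electronic energy above the minimum at the reactant end of the path at ωB97M-V/def2-TZVP//B3LYP-D3(BJ)/def2-SVP in the gas phase in the series.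

Now for the reacting bonds themselves: charges are IAO charges and bond orders are Wiberg bond orders in the IAO basis, at B3LYP-D3(BJ)/def2-SVP. How far along is the saddle point, and how do the bonds share the change? The transition state is central in all six members. Take the propyl member as the worked case. At the transition state of the propyl member, C1-H9 is less advanced than O9-H9, and at the transition state of the propyl member, C6-C1 is further along than C1-H9. On average the three forming and breaking bonds stand at 53% of their change in bond order at the transition state of the propyl member, with a synchronicity of 0.78 at the transition state of the propyl member.

What does a ring on C6 show? O9-H9 is further along than C1-H9 at the transition state of the oxetan-2-yl member, and C1-C6 is further along than C1-H9 at the transition state of the oxetan-2-yl member. On average the three forming and breaking bonds stand at 53% of their change in bond order at the transition state of the oxetan-2-yl member, with a synchronicity of 0.79 at the transition state of the oxetan-2-yl member.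

How long is the carbon-carbon bond that breaks, at that point? The oxetan-2-yl member has a C1-C6 distance of 1.95 Å at the transition state of the oxetan-2-yl member, and the 2-methylcyclopropyl (cis) member has a C1-C6 distance of 2.00 Å at the transition state of the 2-methylcyclopropyl (cis) member. And C6, the atom that bears the group? The oxetan-2-yl member carries a charge of 0.22 e on C6 at the transition state of the oxetan-2-yl member, and the 2-methylcyclopropyl (cis) member carries a charge of 0.26 e on C6 at the transition state of the 2-methylcyclopropyl (cis) member.

Now the energy of the whole step, from the alcohol to the aldehyde and methane: in rising order of the reaction energy in electronic energy between the minima at the two ends of the path at ωB97M-V/def2-TZVP//B3LYP-D3(BJ)/def2-SVP in the gas phase: the 2-methylcyclopropyl (cis) member, 7.7 kcal/mol; the oxiran-2-yl member, 10.2 kcal/mol, and the propyl member, 10.4 kcal/mol, and the methoxymethyl member, 10.8 kcal/mol, and the carbamoylmethyl member, 11.0 kcal/mol, about the same; the oxetan-2-yl member, 16.6 kcal/mol. Does the reaction energy go along with the barrier here?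

Among the six members, in every pair that differs in both, the lower barrier in electronic energy above the minimum at the reactant end of the path at ωB97M-V/def2-TZVP//B3LYP-D3(BJ)/def2-SVP in the gas phase goes with the lower reaction energy between the minima at the two ends of the path; in four further pairs the barrier differs though the reaction energy does not.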